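Start with the groups on the reacting atoms, as drawn: `CC(C)[CH2:5][C:4](=O)[N:8]=[N+:3]=[N-:6]>>CC(C)[CH2:5][N:8]=[C:4]=O.[N:3]#[N:6]`. As drawn, from left to right, this step is a Curtius rearrangement.

The left side is a single molecule, `CC(C)[CH2:5][C:4](=O)[N:8]=[N+:3]=[N-:6]`, an acyl azide. C4 is the carbonyl carbon, and it carries three partners: the oxygen, the methylene carbon C5 and the azide nitrogen N8. C5 bears two hydrogens and is joined to a carbon with two methyl groups, and with that carbon it makes up an isobutyl group on C4. The azide is a chain of three nitrogens, N8, N3 and N6. N8 is bonded to C4 and N3, and it has no hydrogen and no formal charge. N3, in the middle, has a formal positive charge, and N6, at the end of the chain, has a formal negative charge. The atoms of the isobutyl group beyond C5 stand the same on both sides of the arrow, and C5 keeps its two hydrogens.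

Two bonds break, C5-C4 and N8-N3, and one new bond forms, C5-N8. The isobutyl group has changed its anchor atom from carbon to nitrogen in this one step. C4-N8 rises to a double bond and N3-N6 rises to a triple bond. That gives the isocyanate `CC(C)[CH2:5][N:8]=[C:4]=O`, in which N8 bears C5 and C4, and C4 bears N8 and the oxygen, along with dinitrogen, `[N:3]#[N:6]`, made of N3 and N6. Neither product carries a formal charge.

Geometries from B3LYP-D3(BJ)/def2-SVP; on them electronic energies in the gas phase, barriers from the reactant at its lowest located minimum. This step's barrier reads 35.5 kcal/mol at B3LYP/def2-SVP and 35.5 kcal/mol at B3LYP-D3(BJ)/def2-SVP, a move by 0.0 kcal/mol. In its class, 203 steps computed alike, the same change comes to +0.3 kcal/mol in the median and to between -0.2 kcal/mol and +0.6 kcal/mol in eight of ten: this step lies inside that span. The class's median move, +0.3 kcal/mol, is small: what counts on a next step of this class computed alike is the allowance: the barrier at B3LYP/def2-SVP with the median added came within 0.5 kcal/mol of the barrier at B3LYP-D3(BJ)/def2-SVP in eight of ten or more of these steps. On this step itself 35.5 kcal/mol with the median added gives 35.8 kcal/mol, 0.3 kcal/mol from the 35.5 kcal/mol at B3LYP-D3(BJ)/def2-SVP: within that allowance. On the same geometries the more reliable ωB97M-V/def2-TZVP gives this step a barrier of 26.9 kcal/mol.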